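Student: When somebody quotes the barrier of this cycloaddition, which number do they mean?

Tutor: Let us look at the two molecules before any number. The first, `[CH2:1]=[N+:8]=[N-:3]`, is a chain of three heavy atoms: the methylene carbon C1, the central nitrogen N8 with a formal positive charge, and the terminal nitrogen N3 with a formal negative charge. The second, `C[C:6](C1CC1)=[CH2:5]`, is an alkene. Its carbon C6 carries a methyl group and a cyclopropyl ring, while C5 is a plain methylene end with only hydrogens on it.

The product `C[C@@:6]1(C2CC2)[CH2:1][N:8]=[N:3][CH2:5]1` tells us what must happen. C1-C6 forms and N3-C5 forms, and C6-C5 and C1-N8 each drop to a single bond. The product ring holds five atoms, and C6 in it bears four carbon neighbours. At the saddle point the reacting atoms likewise form a ring of five atoms.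

How high is the climb to that saddle point? And does one saddle point give one number? To speak of energies we need a convention: energies are given in electronic energy at ωB97M-V/def2-TZVP//B3LYP-D3(BJ)/def2-SVP in the gas phase, unless something else is named, and a barrier is counted from the separated molecules. With that settled, the calculation gives a 19.4 kcal/mol barrier in electronic energy above the separated molecules at ωB97M-V/def2-TZVP//B3LYP-D3(BJ)/def2-SVP in the gas phase.

Now keep the geometries and change only the level at which their energy is evaluated. What does each level return? Side by side, on the geometries optimised at B3LYP-D3(BJ)/def2-SVP, the saddle point's and those of the minima on both sides, the barrier in electronic energy above the separated molecules in the gas phase comes to 15.7 kcal/mol at B3LYP-D3(BJ)/def2-SVP, 20.7 kcal/mol at M06-2X/def2-TZVP, 15.1 kcal/mol at PBE0-D3(BJ)/def2-SVP, 21.3 kcal/mol at ωB97X-D/def2-TZVP and 19.4 kcal/mol at ωB97M-V/def2-TZVP.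

Each of these can be set against the level that produced the geometries. For the first of the alternatives, going from B3LYP-D3(BJ)/def2-SVP to M06-2X/def2-TZVP//B3LYP-D3(BJ)/def2-SVP, in electronic energy in the gas phase, raises the barrier, counted from the separated molecules, by 4.9 kcal/mol. For the next, going from B3LYP-D3(BJ)/def2-SVP to ωB97X-D/def2-TZVP//B3LYP-D3(BJ)/def2-SVP, in electronic energy in the gas phase, raises the barrier, counted from the separated molecules, by 5.5 kcal/mol. For the remaining one, which shares the geometry's basis set, going from B3LYP-D3(BJ)/def2-SVP to PBE0-D3(BJ)/def2-SVP//B3LYP-D3(BJ)/def2-SVP, in electronic energy in the gas phase, moves the barrier, counted from the separated molecules, by 0.7 kcal/mol, which counts as about the same.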